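`C[C@@:7]1(C2OCCO2)[CH2:8][O:6][C:5]1=O`

The bonds to track are C7-C5 and C8-O6, in this reaction: `C[C@@:7]1(C2OCCO2)[CH2:8][O:6][C:5]1=O>>C[C:7](C1OCCO1)=[CH2:8].O=[C:5]=[O:6]`.

The step drawn here, read from left to right, is a loss of carbon dioxide from a beta-lactone ([2+2] cycloreversion to an alkene).

The reactant holds a four-membered ring of C7, C8, O6 and C5, with O6 as the ring oxygen and C5 as the carbonyl carbon. Going round it, C5 is bonded to C7, C7 to C8, C8 to O6, and O6 back to C5. C5 also bears a carbonyl oxygen outside the ring and has no hydrogen. C8 is a methylene carbon, with two hydrogens and C7 and O6 as its other neighbours. C7 is quaternary, bonded to C5, C8, a methyl group and a second ring, and the drawing gives it a stereo mark. That second ring has five members, three carbons and two oxygens, and it is attached to C7 through the carbon between its two oxygens. Neither the methyl group nor this acetal ring carries a label on the reacting atoms, and both stand unchanged in the alkene.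

Two bonds break: C7-C5 and C8-O6. They are opposite edges of the four-membered ring, which gives two separate molecules. No hydrogen changes its atom. C7-C8 rises to a double bond: C8 is now a terminal methylene end, and C7 bears the methyl group and the acetal ring, with its stereo mark gone. O6-C5 rises to a double bond as well: C5 now bears two doubly bonded oxygens, O6 and the old carbonyl oxygen, as carbon dioxide.

Both barriers count from the reactant at its lowest located minimum, at B3LYP-D3(BJ)/def2-SVP in the gas phase, with geometries and harmonic frequencies of that level; in this class one molecule passes through the saddle point. Zero-point energy is what a molecule's vibrations keep at absolute zero; a barrier takes in its change from starting point to saddle point. In electronic energy 41.8 kcal/mol, with zero-point energy 38.8 kcal/mol: this reaction's correction comes to -3.0 kcal/mol. Four in five of 170 counted reactions of the class show a correction from -2.8 kcal/mol to -2.0 kcal/mol, median -2.4 kcal/mol. For a further reaction of the class: its electronic barrier less 2.4 kcal/mol, margin 0.4 kcal/mol: enough in at least four of five counted reactions. Here: 41.8 kcal/mol less 2.4 kcal/mol leaves 39.4 kcal/mol, against 38.8 kcal/mol computed: 0.6 kcal/mol apart, outside the margin.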